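How high is the barrier in `O=c1o[cH:8][c:6](C(F)(F)F)[cH:9][cH:3]1.CS[C:4]#[CH:2]>>CS[C:4]1=[CH:2][C@H:3]2C(=O)O[C@@H:8]1[C:6](C(F)(F)F)=[CH:9]2`, and what does the top of the path look like?

On seeing these structures, the forecaster thought that the ring would act as the four-carbon unit and the alkyne as the two-carbon unit. It reasoned that the carbonyl and the trifluoromethyl group would drain electron density from the ring carbons. It concluded that such a ring would want an electron-rich partner. The forecaster argued that the methylthio group would supply that by pushing density onto C2. C2 should then be the nucleophilic end, and it should reach toward C3, the carbon alpha to the lactone carbonyl. C4 was thought to be the carbon best able to tolerate positive charge next to sulfur.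

The forecaster expected the two new bonds to form unequally. C3-C2 should be the more advanced at the transition state, and C8-C4 should trail it. For the barrier, the forecaster reasoned that the donor-acceptor match would help, and that the alkyne would need to distort only slightly. It expected the ring to give up some stabilization on the way to the bridged adduct, and it weighed these effects against each other to reach its figure. The forecaster pictured partial bond formation and a ring starting to pucker. It concluded that the transition state would be central.

Now let us go through the calculation patiently, starting again from what is drawn. The step drawn here, read from left to right, is a Diels-Alder reaction of a 2-pyrone with an alkyne. Partner A is `O=c1[cH:3][cH:9][c:6](C(F)(F)F)[cH:8]o1`, which bears C3, C6, C8 and C9, and partner B is `[CH:2]#[C:4]SC`, which bears C2 and C4. In the ring, C3 is bonded to the lactone carbonyl carbon, C8 is bonded to the ring oxygen, and the trifluoromethyl group stands on C6. In the alkyne, the methylthio group stands on C4, and C2 is the terminal carbon. Two bonds form, C3-C2 and C8-C4, and the lactone then bridges C3 and C8 in the product.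

Lengths are the easiest place to begin. At the saddle point the optimised structure has a C3-C2 distance of 2.22 Å at the transition state, and the forecast of 2.15 Å for C3-C2 is 0.07 Å shorter than the calculated value and counts as a hit. The other new bond stands with a C8-C4 distance of 2.24 Å. The forecast of 2.45 Å for C8-C4 is 0.21 Å longer than the calculated value. For scale, the product structure carries a C3-C2 distance of 1.53 Å at the product end of the path and a C8-C4 distance of 1.53 Å.

Distances alone leave open how much bonding has developed at the saddle point, so we turn to electron sharing. Bond orders are Wiberg bond orders in the IAO basis, at B3LYP-D3(BJ)/def2-SVP. The two new contacts appear as C3-C2 with a bond order of 0.33 at the transition state and C8-C4 with a bond order of 0.31. Inside the ring of partner A we find C9-C6 with a bond order of 1.40, C3-C9 with a bond order of 1.41 and C6-C8 with a bond order of 1.35. The alkyne unit of partner B shows C2-C4 with a bond order of 2.36. How far have the two new contacts come? C3-C2 has covered 34% of the way to its product bond order, and C8-C4 has covered 32% of the way to its product bond order. The two forming bonds have made 33% of their change in bond order on average. The blind forecast that the transition state would be central does not hold: this is an early transition state. C3-C2 and C8-C4 are about equally far along at the transition state. Along the path C3-C2 and C8-C4 change together, and along the path the bonds change in one stage.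

That brings us to energies, which is where your question really points. What follows is electronic energy at ωB97M-V/def2-TZVP on geometries from B3LYP-D3(BJ)/def2-SVP in the gas phase wherever nothing else is named, with each barrier counted from the complex of the two partners. The step as a whole carries a reaction energy in electronic energy between the minima at the two ends of the path at ωB97M-V/def2-TZVP//B3LYP-D3(BJ)/def2-SVP in the gas phase that comes to -37.3 kcal/mol.

Next, look at what the two molecules pay and receive on the way up. The electronic distortion energy of partner A at B3LYP-D3(BJ)/def2-SVP in the gas phase, 18.6 kcal/mol, is larger than that of partner B, 12.7 kcal/mol. The 18.6 kcal/mol of electronic energy to distort partner A, the 12.7 kcal/mol of electronic energy to distort partner B and the electronic interaction energy of -15.5 kcal/mol between them add up to the barrier of 15.8 kcal/mol in electronic energy above the separated molecules at B3LYP-D3(BJ)/def2-SVP in the gas phase. The orbitals of the free partners are worth a glance too: the gap from the HOMO of partner A to the LUMO of partner B at B3LYP-D3(BJ)/def2-SVP, 7.2 eV, is larger than the gap from the HOMO of partner B to the LUMO of partner A at B3LYP-D3(BJ)/def2-SVP, 3.8 eV.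

Last comes the height you asked about, which the calculation places at a 25.6 kcal/mol barrier in electronic energy above the complex of the two partners at ωB97M-V/def2-TZVP//B3LYP-D3(BJ)/def2-SVP in the gas phase. The blind forecast of 21.0 kcal/mol for the barrier in electronic energy above the complex of the two partners at ωB97M-V/def2-TZVP//B3LYP-D3(BJ)/def2-SVP in the gas phase lies 4.6 kcal/mol under the calculated value.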